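A: Look at the ring in `CC(=O)[C:7]1=[CH:2][C@H:4](C)[C:9](=O)[O:8][CH2:3]1`. C4 carries a methyl group and stands next to C9, a carbonyl carbon joined to the ring oxygen O8. On the far side of O8 comes C3, a methylene group, and C3 is joined to C7. C7 carries the acetyl group and is double-bonded to C2, which closes the six-membered ring through C4.

B: Which bonds have to go?

A: The reaction as drawn is `CC(=O)[C:7]1=[CH:2][C@H:4](C)[C:9](=O)[O:8][CH2:3]1>>CC(=O)[C:7](/[CH:2]=[CH:4]\C)=[CH2:3].O=[C:9]=[O:8]`. C4-C9 breaks and C3-O8 breaks. C9 and O8 leave as carbon dioxide, `O=C=O`. In the drawing, C4-C2 rises to a double bond, C7-C3 rises to a double bond, C9-O8 rises to a double bond, and C2-C7 drops to a single bond. The four carbons C3, C7, C2 and C4 stay behind as a diene with the acetyl group on C7.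

B: So where is the fork?

A: Both paths break the same two bonds. They go by the name of the new alkene at C4-C2: the Z-alkene path ends in `C=C(/C=C\C)C(C)=O`, and the E-alkene path ends in `C=C(/C=C/C)C(C)=O`.

B: And from the structures alone, what would one guess?

A: The forecaster reasoned that the methyl group on C4 would point away from the C3 methylene on the E-alkene path and toward it on the Z-alkene path. The forecaster thought that this inward methyl group would run into the hydrogens on C3. The forecaster expected that the E-alkene path would have the lower barrier, and that this contact would set the size of the gap.

B: Now the barriers.

A: Barriers are counted from the reactant at its lowest located minimum; unless something else is named they are given in electronic energy, in the gas phase, at ωB97M-V/def2-TZVP//B3LYP-D3(BJ)/def2-SVP. The blind forecast that the E-alkene path would have the lower barrier holds: the barrier in electronic energy above the reactant at its lowest located minimum at ωB97M-V/def2-TZVP//B3LYP-D3(BJ)/def2-SVP in the gas phase on the E-alkene path, 44.4 kcal/mol, is lower than that on the Z-alkene path, 51.7 kcal/mol.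

B: And the size of the gap?

A: The blind forecast of 4.0 kcal/mol for the gap by which the E-alkene path would lie below the other, both barriers taken in electronic energy above the reactant at its lowest located minimum at ωB97M-V/def2-TZVP//B3LYP-D3(BJ)/def2-SVP in the gas phase, came out 3.3 kcal/mol too small. In the calculation, the barrier in electronic energy above the reactant at its lowest located minimum at ωB97M-V/def2-TZVP//B3LYP-D3(BJ)/def2-SVP in the gas phase of the Z-alkene path lies 7.3 kcal/mol above that of the E-alkene path. The E-alkene path is favoured over the Z-alkene path, of the paths computed.

B: What do the two saddle points look like?

A: The charges are IAO charges and the bond orders are of Wiberg's kind, in the IAO basis, at B3LYP-D3(BJ)/def2-SVP. The Z-alkene path comes to lengths of 1.85 Å for C4-C9 and 2.11 Å for C3-O8 at the Z-alkene transition state, and C3-O8 is further along than C4-C9 at the Z-alkene transition state. The E-alkene path shows lengths of 1.88 Å for C4-C9 and 2.06 Å for C3-O8 at the E-alkene transition state, and at the E-alkene transition state, C3-O8 is further along than C4-C9.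

B: Set side by side, what do they share, and what do they not?

A: The two paths are about the same in the C4-C9 distance, the charge on C4, the charge on C3, the charge on O8 and the charge on C9, all at the transition state. The bond to the ring oxygen is where the geometries part: C3-O8 at the E-alkene transition state, 2.06 Å, is shorter than that bond at the Z-alkene transition state, 2.11 Å. As for the place of the saddle point along the path, the transition state is central in both paths.

B: What about the two ends of the reaction?

A: The reaction energy in electronic energy between the separate, relaxed molecules of the two sides at ωB97M-V/def2-TZVP//B3LYP-D3(BJ)/def2-SVP in the gas phase on the E-alkene path, 4.1 kcal/mol, and that on the Z-alkene path, 5.0 kcal/mol, are about the same.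

B: And the barriers at the level of the geometries?

A: The barrier in electronic energy above the reactant at its lowest located minimum at B3LYP-D3(BJ)/def2-SVP in the gas phase on the Z-alkene path, 45.8 kcal/mol, is higher than that on the E-alkene path, 38.9 kcal/mol.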